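`COC(=O)C[c:7]1[n:4][s:9][c:6](=O)[o:3]1`

C7-O3 and S9-C6 are the bonds at stake in `COC(=O)C[c:7]1[n:4][s:9][c:6](=O)[o:3]1>>COC(=O)C[C:7]#[N+:4][S-:9].O=[C:6]=[O:3]`: both break, and no bond forms between atoms that were apart. The starting molecule is a five-membered ring, and going round it gives C7, N4, S9, C6 and O3, with O3 closing back onto C7. That makes it a ring of one nitrogen, one sulfur, one oxygen and two carbons. C6 is a carbonyl carbon: its ring neighbours are S9 and O3, and it has a double-bonded oxygen outside the ring. C7 has the ring's one side chain, a methylene group, and that methylene carries a methyl ester. N4 and S9 have no substituents, just their ring neighbours. The ring comes apart into two molecules. One is carbon dioxide, built from C6, its outer oxygen and O3, and in it C6-O3 rises to a double bond. The other is an open chain carrying the ester, in which C7-N4 rises to a triple bond; N4 now bears a formal positive charge, and S9, the end atom, a formal negative charge.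

Of this reaction's class 30 reactions are computed by us and summarised on a card (the numbers of one class's reactions, counted together); each is, as drawn, a loss of carbon dioxide from a 1,3,4-oxathiazol-2-one to a nitrile sulfide; they all start from a 1,3,4-oxathiazol-2-one with an aryl, hetaryl, alkyl or substituted alkyl group at position 5. Measured from the minimum at the reactant end of the path, every barrier here is an electronic energy at ωB97M-V/def2-TZVP//B3LYP-D3(BJ)/def2-SVP in the gas phase. The barriers on the card centre on a median of 42.1 kcal/mol and, for eight of ten, stay between 38.6 kcal/mol and 43.3 kcal/mol. For a member left out, the estimate by the others' median lies 1.7 kcal/mol from its calculated barrier on the mean; it comes within two kcal/mol for 70% of the members. The other members' median gives this reaction 42.1 kcal/mol. The barrier that the calculation finds for this reaction is 41.3 kcal/mol. Held against the range that eight in ten of the card's barriers fill, this barrier lies inside it. By 0.8 kcal/mol the estimate is too high: a miss smaller than the card's mean error, 1.7 kcal/mol. At the saddle point, eight of ten of the card's reactions show C7-O3 at 2.01 Å to 2.05 Å; estimate 2.04 Å, calculation 2.04 Å; eight of ten of the card's reactions show S9-C6 at 2.18 Å to 2.25 Å; estimate 2.21 Å, calculation 2.23 Å.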